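`C[CH2:3][OH:9].CC(C)(Br)[CH:4]=[O:7]>>C[CH:3]=[O:9].CC(C)(Br)[CH2:4][OH:7]`

`C[CH2:3][OH:9].COC(C)(C)[CH:4]=[O:7]>>C[CH:3]=[O:9].COC(C)(C)[CH2:4][OH:7]`

Read from left to right, both reactions drawn here are of one class: each is an uncatalysed transfer of two hydrogens from an alcohol to a carbonyl group.

The single change between the two structures lies in the aldehyde: the bromo member carries a bromine atom where the methoxy member carries a methoxy group. This group stands on a carbon that forms and breaks no bond in either member, and that carbon is directly joined to the carbonyl carbon C4. Two methyl groups complete its four bonds in both aldehydes. The changed group is therefore next to a reacting atom and on none. The alcohol in both members is ethanol, in which C3 bears the hydrogen H3 and the hydroxyl oxygen O9 bears the hydrogen H9. In the aldehyde, O7 is the carbonyl oxygen. The same bonds change in both members. H3-C4 and H9-O7 form, while H3-C3 and O9-H9 break. C3-O9 rises to a double bond and C4-O7 drops to a single bond. Ethanol thereby becomes acetaldehyde, with C3 as its carbonyl carbon. The aldehyde becomes a primary alcohol, with C4 as a methylene carbon and O7 as its hydroxyl oxygen.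

The kind of energy and the medium stay the same throughout: electronic energy, in the gas phase; which barrier is the lower is said only for gaps over 1.0 kcal/mol; both members' barriers are counted from the separated molecules; each structure is the one optimised at B3LYP-D3(BJ)/def2-SVP, whatever the level of its energy.

At B3LYP/def2-SVP one finds a barrier of 23.0 kcal/mol for the bromo member and of 21.8 kcal/mol for the methoxy member: the two lie 1.2 kcal/mol apart, and the methoxy member has the lower barrier.

The bromo member's barrier stands at 17.2 kcal/mol and the methoxy member's at 16.6 kcal/mol at B3LYP-D3(BJ)/def2-SVP; with 0.6 kcal/mol between the two, the barriers are too close to call.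

Set against B3LYP/def2-SVP, B3LYP-D3(BJ)/def2-SVP moves the bromo member's barrier by -5.8 kcal/mol and the methoxy member's by -5.2 kcal/mol; with its sign, as the methoxy member's barrier less the bromo member's, the gap reads -1.2 kcal/mol and then -0.6 kcal/mol: a move of 0.6 kcal/mol.

Over 250 counted pairs, made of 226 reactions of this class, the sizes of the moves have these medians: 5.2 kcal/mol for a barrier, 0.6 kcal/mol for a gap; for eight of ten gaps the move is 1.2 kcal/mol or less; counted over the 144 pairs whose gap is called at B3LYP/def2-SVP: the same order at B3LYP-D3(BJ)/def2-SVP in 111, the other order in none, too close to call in 33; the count takes in this pair too.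

Should a further pair of this class come up, the gap at B3LYP/def2-SVP stands for the gap at B3LYP-D3(BJ)/def2-SVP, give or take 1.2 kcal/mol in eight cases of ten; the barriers themselves move at least twice as far: 5.2 kcal/mol in the median against 0.6 kcal/mol; none of these numbers says how accurate either level is.

Here the gap moves by 0.6 kcal/mol, which is within the allowance of 1.2 kcal/mol; and the order that is called at B3LYP/def2-SVP cannot be called at B3LYP-D3(BJ)/def2-SVP.

How often such an estimate holds was counted on some computed cases of the class; for further cases it may hold less often.

B3LYP-D3(BJ)/def2-SVP puts the barriers too low: on the same geometries ωB97M-V/def2-TZVP gives 25.3 kcal/mol for the bromo member and 25.7 kcal/mol for the methoxy member.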